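Read the drawing for what sits where: `C[C:3]1=[CH:10][CH2:1][S:6](=O)(=O)[CH2:8][CH:9]=[C:4]1c1ncco1>>C/[C:3]([CH:10]=[CH2:1])=[C:4](\c1ncco1)[CH:9]=[CH2:8].O=[S:6]=O`. The starting ring, `C[C:3]1=[CH:10][CH2:1][S:6](=O)(=O)[CH2:8][CH:9]=[C:4]1c1ncco1`, has seven members, six carbons and one sulfur, and that sulfur, S6, carries two oxygens. On each side of S6 stands a methylene carbon, C1 on one side and C8 on the other, with nothing on either but its two hydrogens. Next to these come C10 and C9, each with one hydrogen. The substituents sit on the next pair of carbons: C3, joined to C10, bears a methyl group, and C4, joined to C9, bears an oxazole ring, attached through the carbon that lies between its nitrogen and its oxygen. C3 and C4 are bonded to each other and close the ring, so the two substituents stand on neighbouring carbons. On the right of the arrow stand `C=C/C(C)=C(\C=C)c1ncco1`, an open chain of six carbons with the same two substituents, and `O=S=O`, sulfur dioxide.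

The step drawn here, read from left to right, is a cheletropic loss of sulfur dioxide from a 2,7-dihydrothiepine 1,1-dioxide to a hexa-1,3,5-triene whose middle double bond is cis along the chain. In the triene that forms, the chain runs cis through the middle double bond, so the two other groups on that bond, one of them a methyl group, stand cis to each other; whether the bond is labelled E or Z depends only on the priority ranks of its groups.

Now go through the bonds by their labels. Two bonds break, C1-S6 and C8-S6, and S6 leaves with its two oxygens. No bond forms between atoms that were apart in the ring, and the six carbons keep their sequence from C1 through C10, C3, C4 and C9 to C8. What changes along that chain is the drawn pattern of double bonds. C1-C10 rises to a double bond, and C9-C8 rises to a double bond. C3-C4 rises to a double bond. C10-C3 drops to a single bond, and C4-C9 drops to a single bond. The methyl group stays on C3 and the oxazole ring stays on C4, so these two groups end up on the middle double bond of the chain. C1 and C8 become the two methylene ends of the chain. The two carbons that lose sulfur carry the same atoms, and the two sides of the ring differ only two atoms along: the methyl group on the C1 side, the oxazole ring on the C8 side. How far have C1-S6 and C8-S6 come at the saddle point, and where does that place this step among others of its class?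

At B3LYP-D3(BJ)/def2-SVP in the gas phase: electronic energies, counted from the minimum at the reactant end of the path; a bond's progress is the share made of its change in Wiberg bond order between the path's two ends. 22.7 kcal/mol up to the saddle point, +15.7 kcal/mol from end to end of the path. At the saddle point C1-S6 measures 2.35 Å (bond order 0.28) and C8-S6 measures 2.48 Å (bond order 0.21). The 106 steps of its class, computed alike, have a median of 64% for how far the two breaking bonds have come at the saddle point, and eight of ten lie between 59% and 67%; here it is 69% on the mean: this step lies over the upper end of that span. These steps split at their median reaction energy, +12.3 kcal/mol: the less uphill half has its saddle points at a median of 63%, the other half at 65%: 2 points apart, the less uphill half the less far along, but step by step the tie is weak (a correlation of +0.47 between reaction energy and progress; under +0.50): in this class the two halves do not part clearly; this step is of the more uphill half. Three classes computed alike, in the order of their median reaction energies, each with that median and with the median of how far the bonds have come at its saddle points: a 1,5-electrocyclisation of a C-vinyl azomethine ylide, 104 steps: -41.0 kcal/mol, 31%; an uncatalysed four-centre hydrosilylation of an imine, 48 steps: -28.6 kcal/mol, 46%; this step's class, 106 steps: +12.3 kcal/mol, 64%. A next step of this step's class has 5 points to allow for around the class's median: eight of ten or more of its steps keep within that. On the same geometries the more reliable ωB97M-V/def2-TZVP gives this step a barrier of 40.0 kcal/mol and a reaction energy of +26.2 kcal/mol. At ωB97M-V/def2-TZVP the median reaction energy for this step's class would be about +22 kcal/mol in place of +12.3 kcal/mol.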